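For the step `CC[N+:4](=[CH2:1])[O-:9].N#CC[N:8]=[CH2:2]>>CC[N:4]1[CH2:1][CH2:2][N:8](CC#N)[O:9]1`, which bonds change, how far does the barrier differ between two kinds of calculation, and what does that say for a next step of the class?

Two bonds have to be made, C1-C2 and O9-N8; none has to be broken outright, and C1-N4 and C2-N8 each drop to a single bond. As drawn, from left to right, this step is a 1,3-dipolar cycloaddition of a nitrone to an imine. This way round is one of two ways in which these two partners could add; calculation alone does not settle which way such partners take in an experiment.

The nitrone `[CH2:1]=[N+:4]([O-:9])CC` offers a chain of three atoms, C1, N4 and O9. N4 bears the ethyl group and a formal positive charge; it is doubly bonded to the methylene carbon C1 and singly bonded to O9, which bears a formal negative charge. The imine `[CH2:2]=[N:8]CC#N` has a methylene carbon, C2, doubly bonded to N8, and N8 bears the cyanomethyl group. C1 and C2 each carry two hydrogens. The product `CC[N:4]1[CH2:1][CH2:2][N:8](CC#N)[O:9]1` has a new five-membered ring in which O9 stands between N4 and N8 and the two methylene carbons are joined to each other. Both formal charges are gone, and N4 and N8 now each bear three single bonds, with the ethyl group on N4 and the cyanomethyl group on N8.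

Gas phase, electronic energies, barriers from the separated molecules; the geometries come from B3LYP-D3(BJ)/def2-SVP. At B3LYP-D3(BJ)/def2-SVP this step's barrier is 9.0 kcal/mol, at ωB97M-V/def2-TZVP 15.9 kcal/mol: a move by +6.9 kcal/mol. In its class the 65 steps computed alike have a median move of +3.3 kcal/mol; between +2.1 kcal/mol and +4.5 kcal/mol fall eight of ten moves: this step lies over the upper end of that span. Take what B3LYP-D3(BJ)/def2-SVP gives for the barrier of a next step computed alike, add the class's median, and the result estimates the ωB97M-V/def2-TZVP barrier within an allowance of 1.2 kcal/mol: eight of ten or more of the steps counted came within the allowance. With no median added, this step's two barriers, 9.0 kcal/mol and 15.9 kcal/mol, are 6.9 kcal/mol apart; counting the median in, the sum is 12.3 kcal/mol, the distance 3.6 kcal/mol: outside the allowance. This step is not among the 65 steps counted.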